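The two partners are drawn as `c1ccc([C:9]#[N+:7][S-:6])cc1` and `CO[C:8](C)=[CH2:5]`. In the phenyl-bearing molecule, a phenyl ring sits on C9, C9 carries a triple bond to N7, and N7 is bonded to S6; the formal positive charge stands on N7 and the formal negative charge on S6. In the other molecule, C8 bears a methoxy group and a methyl group, and its double bond runs to C5, a bare methylene end. The two ends of the chain through N7 are thus C9, next to the phenyl ring, and S6, with no substituent at all. The two ends of the double bond are C8, with both groups on it, and C5, with none.

Two ring closures can join these ends, and the paths are named after the place of the substituted carbon C8. On the path called substituted carbon at sulfur, the reaction is `c1ccc([C:9]#[N+:7][S-:6])cc1.CO[C:8](C)=[CH2:5]>>CO[C@@:8]1(C)[S:6][N:7]=[C:9](c2ccccc2)[CH2:5]1`: C9-C5 forms and S6-C8 forms, and the product is `CO[C@:8]1(C)[CH2:5][C:9](c2ccccc2)=[N:7][S:6]1`. On the path called substituted carbon at carbon, C9-C8 forms and S6-C5 forms, and the product is `CO[C@@:8]1(C)[CH2:5][S:6][N:7]=[C:9]1c1ccccc1`. Either product is a five-membered ring with sulfur and nitrogen as neighbours. In each product, C9-N7 drops to a double bond and C5-C8 drops to a single bond. The drawings fix these bonds; they leave open how high each barrier is.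

From the structures, the forecaster reasoned that the filled orbital of the alkene partner would be concentrated on C5 and the empty orbital of the dipole on C9. It reasoned that these two atoms should therefore bond and that S6 should close onto C8. The forecaster argued that C8 would bear cationic character helped by its oxygen lone pairs and its methyl group. The forecaster thought that the other orientation would push the phenyl ring against the methyl and methoxy groups and would mismatch the developing charges. The forecaster expected that the substituted carbon at sulfur path would have the lower barrier. It also guessed a figure for the gap between the two barriers.

Here the level is ωB97M-V/def2-TZVP//B3LYP-D3(BJ)/def2-SVP in the gas phase, energies are told in electronic energy and a barrier is measured from the separated molecules, save where something else is named. The blind forecast that the substituted carbon at sulfur path would have the lower barrier holds: the barrier in electronic energy above the separated molecules at ωB97M-V/def2-TZVP//B3LYP-D3(BJ)/def2-SVP in the gas phase on the substituted carbon at sulfur path, 11.9 kcal/mol, is lower than that on the substituted carbon at carbon path, 16.6 kcal/mol. On the size of the gap, the blind forecast of 4.0 kcal/mol for the gap by which the substituted carbon at sulfur path would lie below the other, both barriers taken in electronic energy above the separated molecules at ωB97M-V/def2-TZVP//B3LYP-D3(BJ)/def2-SVP in the gas phase, came out 0.7 kcal/mol too small, which counts as a hit.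

In the calculation, the substituted carbon at sulfur path is favoured over the substituted carbon at carbon path, of the paths computed. Taken directly from the two transition states, the barrier in electronic energy above the separated molecules at ωB97M-V/def2-TZVP//B3LYP-D3(BJ)/def2-SVP in the gas phase of the substituted carbon at carbon path lies 4.7 kcal/mol above that of the substituted carbon at sulfur path. The energies of the two products sit beside these barriers: the reaction energy in electronic energy between the separate, relaxed molecules of the two sides at ωB97M-V/def2-TZVP//B3LYP-D3(BJ)/def2-SVP in the gas phase on the substituted carbon at carbon path, -45.3 kcal/mol, is higher than that on the substituted carbon at sulfur path, -48.3 kcal/mol. A second pair of barriers comes from the same structures: the barrier in electronic energy above the separated molecules at B3LYP-D3(BJ)/def2-SVP in the gas phase on the substituted carbon at sulfur path, 5.9 kcal/mol, is lower than that on the substituted carbon at carbon path, 11.2 kcal/mol.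

What then separates the two transition states? By bond order is meant the Wiberg bond order in the IAO basis, by charge the IAO charge, at B3LYP-D3(BJ)/def2-SVP. The transition state is early in both paths. For the new bonds of each ring, the mean share of their change in bond order that the two forming bonds have made at the transition state of the substituted carbon at sulfur path, 24%, is smaller than that at the transition state of the substituted carbon at carbon path, 33%. The evenness of the two new bonds is a separate matter, and here the synchronicity at the transition state of the substituted carbon at carbon path, 1.00, is larger than that at the transition state of the substituted carbon at sulfur path, 0.72.

The charges give a further contrast between the two saddle points. The two carbons of the former double bond show a charge of -0.40 e on C5 at the transition state of the substituted carbon at sulfur path and a charge of 0.26 e on C8. Their counterparts show a charge of -0.35 e on C5 at the transition state of the substituted carbon at carbon path and a charge of 0.18 e on C8. At the carbon that carries the phenyl ring, the charge on C9 at the transition state of the substituted carbon at carbon path, 0.08 e, is more negative than that at the transition state of the substituted carbon at sulfur path, 0.11 e. At the sulfur atom, the charge on S6 at the transition state of the substituted carbon at carbon path, 0.06 e, is more positive than that at the transition state of the substituted carbon at sulfur path, -0.07 e. Does the charge on S6 at the transition state go along with the barrier here?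

In this pair the lower barrier in electronic energy above the separated molecules at ωB97M-V/def2-TZVP//B3LYP-D3(BJ)/def2-SVP in the gas phase goes with the more negative charge on S6 at the transition state.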